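I look at the drawing as the forecaster did: `O=CC[N:4]1CCCC1.CO[CH2:8][Br:2]>>CO[CH2:8][N+:4]1(CC=O)CCCC1.[Br-:2]`. On seeing it, the forecaster reasoned that N4 should attack C8 and that the bromide should leave.

As drawn, from left to right, this step is a Menshutkin reaction (an amine with an alkyl halide).

Partner A is `O=CC[N:4]1CCCC1`, which bears N4, and partner B is `CO[CH2:8][Br:2]`, which bears Br2 and C8. I read the structures before anything else. Partner A holds a five-membered ring of four carbons and one nitrogen. That ring nitrogen is N4, and its third bond goes to a two-carbon chain that ends in an aldehyde. In partner B, C8 carries the methoxy oxygen and Br2. Two bonds change: N4-C8 forms and C8-Br2 breaks. On the right, N4 carries a positive formal charge and Br2 stands alone as an anion.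

Now I follow the forecaster's reasoning step by step. The forecaster judged the methoxy group to be the decisive feature. It reasoned that an oxygen lone pair next to C8 would donate into the developing empty orbital. The forecaster concluded that this electrophile should be exceptionally reactive. The forecaster thought bromide a good leaving group, and it reasoned that this would reinforce the effect. N4 was expected to be a good nucleophile. The nearby aldehyde should change the picture only slightly. The polar solvent model should help the barrier further. At the saddle point the carbon-bromine bond should already be stretched. The forming nitrogen-carbon bond should still be long. The forecaster concluded that the nucleophile would have barely engaged. It also reasoned that the system would sit on the reactant side of a strongly exothermic profile, and that the transition state should therefore be early.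

I set those guesses beside the calculation, one item at a time. I begin with the saddle point itself: it has a single imaginary frequency of 199i cm-1. The structure there has an angle N4-C8-Br2 of 157° at the transition state. Next I fix the two ends of the path, with C8-Br2 at 2.09 Å at the reactant end of the path and N4-C8 at 1.53 Å at the product end of the path.

The breaking bond comes next. The optimised structure has C8-Br2 at 2.54 Å at the transition state. The forecast of 2.55 Å for C8-Br2 was 0.01 Å too long, which counts as a hit.

Now the forming bond. Here the calculation finds N4-C8 at 2.59 Å. The forecast of 2.25 Å for N4-C8 was 0.34 Å too short.

One convention comes now: the charges are IAO charges and the bond orders are of Wiberg's kind, in the IAO basis. The saddle point carries a bond order of 0.13 for N4-C8 at the transition state and a bond order of 0.41 for C8-Br2. How far has each bond come? N4-C8 has made 13% of its change in bond order. C8-Br2 has made 50% of its change in bond order. The two forming and breaking bonds have made 32% of their change in bond order on average. The blind forecast that the transition state would be early holds: the saddle point is early. C8-Br2 is further along than N4-C8 at the transition state. Along the path the bonds change in one stage.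

Energies are the last question. Energies are given in electronic energy at B3LYP-D3(BJ)/ma-def2-SVP (with p functions on hydrogen) in a conductor-like polarizable continuum model of acetonitrile, unless something else is named, and a barrier is counted from the separated molecules; the geometries were optimised in that medium too. For the whole step I write down a reaction energy in electronic energy between the separate, relaxed molecules of the two sides at B3LYP-D3(BJ)/ma-def2-SVP (with p functions on hydrogen) in a conductor-like polarizable continuum model of acetonitrile that comes to -21.0 kcal/mol.

How high is the saddle point? One figure is a barrier of 2.4 kcal/mol in electronic energy above the separated molecules at M06-2X/def2-TZVP//B3LYP-D3(BJ)/ma-def2-SVP (with p functions on hydrogen) in a conductor-like polarizable continuum model of acetonitrile. I turn to the complex of the partners, and there the calculation has a barrier of 3.3 kcal/mol in electronic energy above the complex of the two partners at B3LYP-D3(BJ)/ma-def2-SVP (with p functions on hydrogen) in a conductor-like polarizable continuum model of acetonitrile. Counted from the complex of the two partners the barrier in electronic energy at B3LYP-D3(BJ)/ma-def2-SVP (with p functions on hydrogen) in a conductor-like polarizable continuum model of acetonitrile is 5.5 kcal/mol higher than counted from the separated molecules. The depth of the complex is no sharp number here: in a double-zeta basis close partners borrow each other's basis functions, and that lowers both the complex and the transition state by a few kcal/mol against the separated molecules.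

Which orbitals face each other? The gap from the HOMO of partner A to the LUMO of partner B at B3LYP-D3(BJ)/ma-def2-SVP (with p functions on hydrogen), 5.4 eV, is smaller than the gap from the HOMO of partner B to the LUMO of partner A at B3LYP-D3(BJ)/ma-def2-SVP (with p functions on hydrogen), 6.6 eV. And what does each partner pay? The electronic distortion energy of partner B at B3LYP-D3(BJ)/ma-def2-SVP (with p functions on hydrogen) in a conductor-like polarizable continuum model of acetonitrile, 6.8 kcal/mol, is larger than that of partner A, 0.2 kcal/mol. Against that cost stands an electronic interaction energy of -9.2 kcal/mol between the two distorted partners at the transition state at B3LYP-D3(BJ)/ma-def2-SVP (with p functions on hydrogen) in a conductor-like polarizable continuum model of acetonitrile.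

One barrier remains, and I commit to it: a barrier of -2.2 kcal/mol in electronic energy above the separated molecules at B3LYP-D3(BJ)/ma-def2-SVP (with p functions on hydrogen) in a conductor-like polarizable continuum model of acetonitrile. The blind forecast of 9.0 kcal/mol for the barrier in electronic energy above the separated molecules at B3LYP-D3(BJ)/ma-def2-SVP (with p functions on hydrogen) in a conductor-like polarizable continuum model of acetonitrile was 11.2 kcal/mol too high.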